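`C[C:6]#[C:1][C:5]1([O:7][S:9]C)CCCC1`

C5 is a carbon of a cyclopentane ring, and it bears the oxygen O7 and the alkyne carbon C1. O7 is joined to S9, and S9 bears a methyl group. The alkyne runs from C1 to C6, and C6 bears a second methyl group. The step as drawn is `C[C:6]#[C:1][C:5]1([O:7][S:9]C)CCCC1>>C[C:6](=[C:1]=[C:5]1CCCC1)[S@@:9](C)=[O:7]`. As drawn, from left to right, this step is a [2,3]-sigmatropic rearrangement of a propargylic sulfenate to an allenyl sulfoxide. C6-S9 forms and C5-O7 breaks. C1-C5 rises to a double bond, C6-C1 drops to a double bond, and O7-S9 rises to a double bond. At the transition state the reacting atoms form a ring of five atoms.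

From the structures one would expect the bond making and the bond breaking to run in concert, with no charged intermediate needed. The forecaster reasoned that the sulfur of the weak oxygen-sulfur linkage would act as a nucleophile toward the alkyne. The forecaster judged the cyclic transition state easy to reach, and it expected an easy shift. The strong, polarized sulfur-oxygen bond of the sulfoxide should supply the main driving force. The forecaster thought that forming the allene and trading a carbon-oxygen bond for a carbon-sulfur bond would cost something. On balance the step should be clearly exothermic.

Here the level is ωB97M-V/def2-TZVP//B3LYP-D3(BJ)/def2-SVP in the gas phase, energies are told in electronic energy and a barrier is measured from the reactant at its lowest located minimum, save where something else is named. The climb to the transition state comes out as a barrier of 23.2 kcal/mol above the reactant at its lowest located minimum, in electronic energy at ωB97M-V/def2-TZVP//B3LYP-D3(BJ)/def2-SVP in the gas phase. The blind forecast of 22.0 kcal/mol for the barrier in electronic energy above the reactant at its lowest located minimum at ωB97M-V/def2-TZVP//B3LYP-D3(BJ)/def2-SVP in the gas phase was 1.2 kcal/mol too low, which counts as a hit. Zero-point motion enters with a barrier of 22.1 kcal/mol above the reactant at its lowest located minimum, in electronic energy with zero-point energy at ωB97M-V/def2-TZVP//B3LYP-D3(BJ)/def2-SVP in the gas phase. The enthalpy scale has a barrier of 21.6 kcal/mol above the reactant at its lowest located minimum, in enthalpy at ωB97M-V/def2-TZVP//B3LYP-D3(BJ)/def2-SVP in the gas phase. The harmonic treatment of free energy gives a barrier of 24.7 kcal/mol above the reactant at its lowest located minimum, in free energy (harmonic, 1 atm) at ωB97M-V/def2-TZVP//B3LYP-D3(BJ)/def2-SVP in the gas phase. The treatment of the low modes then leads to a barrier of 23.2 kcal/mol above the reactant at its lowest located minimum, in free energy (low modes after Grimme, 1 atm) at ωB97M-V/def2-TZVP//B3LYP-D3(BJ)/def2-SVP in the gas phase.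

The standard state of a dissolved species is a reference concentration on the molar scale, whereas a gas is referred to a standard pressure. On the molar scale the harmonic treatment shows a barrier of 24.7 kcal/mol above the reactant at its lowest located minimum, in free energy (harmonic, 1 M) at ωB97M-V/def2-TZVP//B3LYP-D3(BJ)/def2-SVP in the gas phase. The low-mode treatment on that scale shows a barrier of 23.2 kcal/mol above the reactant at its lowest located minimum, in free energy (low modes after Grimme, 1 M) at ωB97M-V/def2-TZVP//B3LYP-D3(BJ)/def2-SVP in the gas phase.

The step closes with a reaction energy that comes to -0.1 kcal/mol between the reactant and the product, each at its lowest located minimum, in electronic energy at ωB97M-V/def2-TZVP//B3LYP-D3(BJ)/def2-SVP in the gas phase. The blind forecast of -18.0 kcal/mol for the reaction energy in electronic energy between the reactant and the product, each at its lowest located minimum at ωB97M-V/def2-TZVP//B3LYP-D3(BJ)/def2-SVP in the gas phase was 17.9 kcal/mol too low. The path itself shows a reaction energy that comes to 0.7 kcal/mol between the minima at the two ends of the path, in electronic energy at ωB97M-V/def2-TZVP//B3LYP-D3(BJ)/def2-SVP in the gas phase. The same path also shows a reaction energy that comes to 8.5 kcal/mol between the minima at the two ends of the path, in electronic energy at B3LYP-D3(BJ)/def2-SVP in the gas phase.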